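As drawn, the step reads `N1(C(CN(C[C@@H]1[N:9]1CCC(CC1)Cc1ccccc1)C(c1cc2cc(ccc2[nH]1)OC)=O)=O)Cc1ccccc1.C[CH2:7][Br:5]>>COc1ccc2[nH]c(C(=O)N3CC(=O)N(Cc4ccccc4)[C@@H]([N@+:9]4([CH2:7]C)CC[C@@H](Cc5ccccc5)CC4)C3)cc2c1.[Br-:5]`. The substrate holds a saturated six-membered ring with one nitrogen, and the ring carbon across from that nitrogen bears a benzyl group. That nitrogen is N9, and it carries no hydrogen. Its third bond goes to a stereogenic carbon of a second ring, and this carbon is also bonded to an amide nitrogen with another benzyl group on it. In the bromoethane, C7 bears a methyl group and Br5. In kind, the step is a substitution of halide by a tertiary amine. N9-C7 forms and C7-Br5 breaks; in the product N9 has four carbon substituents and a formal positive charge, and Br5 stands alone as bromide. How high is the barrier of this step? Does it have one height, or several, according to the kind of energy quoted and the zero chosen?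

For this discussion, energies are gas-phase electronic energy, measured from the isolated molecules, save where noted. OrbMol v2 (a neural network potential) provided coordinates and energies. The calculation places the saddle point at a 24.4 kcal/mol barrier, in electronic energy, above the separated molecules. What changes when vibrations enter the count and electronic energy gives way to free energy? In the treatment of low modes after Grimme, each vibration's entropy lies between that of a harmonic oscillator and that of a free rotor, closer to the rotor the softer the vibration, while zero-point energy and enthalpy stay harmonic. In free energy the saddle point stands at a 38.9 kcal/mol barrier, in free energy (low modes treated after Grimme, 298 K, 1 atm), above the separated molecules. Free energy instead of electronic energy raises the barrier from the separated molecules by 14.5 kcal/mol. A single starting conformer lies behind the barrier.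

Where does the count begin? Two partners offer two zeros: the separated molecules, and the minimum that the two form as one assembly. With the second zero, the calculation arrives at a 34.7 kcal/mol barrier, in electronic energy, above the two partners' complex. The electronic barrier is 10.3 kcal/mol higher from the two partners' complex than from the separate molecules. In free energy, the second zero carries a 34.9 kcal/mol barrier, in free energy, above the two partners' complex. The potential was trained to match ωB97M-V with def2-TZVPD.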